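Let us put the step on the board: `OC[C@@H]1C([C@](CC1)(C)Cn1cnc2c([nH]c[n:6]c21)=O)(C)C.C[CH2:2][Br:9]>>[C@]1(CC[C@H](CO)C1(C)C)(C)Cn1cnc2c1[n+:6](c[nH]c2=O)[CH2:2]C.[Br-:9]`.

On seeing these structures the forecaster thought of two neutral molecules that would become a cation and an anion. The forecaster reasoned that nothing around them would stabilise that growing separation of charge. The forecaster judged N6 a modest nucleophile. It reasoned that the carbonyl group and the second ring would draw density away from it. The alkylated azole nitrogen should give some density back. The neighbouring cyclopentylmethyl group should cost something, and the forecaster assumed that the methyl group on C2 would add to that cost. Against this, the forecaster reasoned that the large polarisable ring system would spread the positive charge. Bringing the two separated molecules together should add a further free-energy cost on top of the electronic barrier. At the transition state the forecaster pictured C2-Br9 well stretched from its normal value. The forecaster pictured N6-C2 fairly short there.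

Now let us read the board for ourselves. The step is an SN2 attack on an alkyl halide by the ring nitrogen of a pyridine-type heteroarene. On the left stands the substrate. It has a six-membered ring fused to a five-membered ring, and the six-membered ring carries a carbonyl group and a ring nitrogen that bears hydrogen. A methylene group joins the five-membered ring to a cyclopentane, which bears three methyl groups and a hydroxymethyl group. N6 is a ring nitrogen with no hydrogen on it, placed between two ring carbons. Beside the substrate stands the bromoethane, whose methylene carbon C2 bears Br9. Across the arrow N6-C2 forms and C2-Br9 breaks. In the product N6 bears the ethyl group and a formal positive charge, and Br9 stands alone as bromide. Two bonds change, then, and we have three questions for the calculation: how high is the barrier, and how long is each of these bonds at the transition state?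

Let us take the height. Barriers start from the separated molecules, as gas-phase free energy (Grimme's treatment of low modes, 1 atm and 298 K), if nothing else is said. The energies and coordinates were obtained with OrbMol v2, a neural network potential. For this step the calculation returns a 47.7 kcal/mol barrier. The blind forecast of 40.0 kcal/mol for the barrier turned out 7.7 kcal/mol too low. The path began from a single initial conformer.

Next comes the forming bond, N6-C2. Charges and Wiberg bond orders were computed with GFN2-xTB. At the transition state we read N6-C2 with a bond order of 0.35 at the saddle. The optimised structure shows N6-C2 at 1.96 Å in the transition state. The guess of 2.00 Å for N6-C2 proved 0.04 Å too long. In the product we find N6-C2 of length 1.49 Å at the path's product end.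

Now the breaking bond, C2-Br9. In the reactant we find C2-Br9 at 1.96 Å at the path's start. The saddle point shows C2-Br9 with a bond order of 0.50 at the saddle. There the geometry gives C2-Br9 at 2.59 Å in the transition state. The guess of 2.50 Å for C2-Br9 ended up 0.09 Å too short. The potential was fitted to ωB97M-V/def2-TZVPD.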